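In the reaction as drawn, `[BH3-:8][NH3+:4].C[C:6](CC1OCCO1)=[O:9]>>[BH2:8][NH2:4].C[C@@H:6](CC1OCCO1)[OH:9]`, the boron B8 carries H8 and a formal negative charge, while its neighbour N4 carries H4 and a formal positive charge. In the other partner, C6 bears the double bond to O9, a methyl group and a methylene group, and that methylene leads on to the acetal carbon of a dioxolane ring. On the right, the former H8 stands on C6 and the former H4 on O9, while B8 and N4 remain joined. Reading across the arrow, B8-H8 and H4-N4 break, H8-C6 and H4-O9 form, and C6-O9 drops to a single bond.

As drawn, from left to right, this step is a transfer of two hydrogens from an amine borane to a carbonyl group.

The forecaster reasoned that the negative boron and positive nitrogen would line up with the carbonyl polarity, so that the two transfers should run cooperatively. It reasoned that the acetal oxygens should withdraw only mildly and should lower the barrier a little relative to a plain dialkyl ketone. The forecaster judged the height of the barrier from the general reactivity of such transfers and expected no solvent stabilization. For the overall energy, the forecaster reasoned that forming H8-C6 and H4-O9 at the expense of the carbonyl double bond should release energy. The forecaster expected the high-energy aminoborane to offset part of that release.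

Unless something else is named, an energy here is an electronic energy at ωB97M-V/def2-TZVP on geometries from B3LYP-D3(BJ)/def2-SVP in the gas phase, and a barrier is counted from the separated molecules.

For the step as drawn, the calculation finds a barrier in electronic energy above the separated molecules at ωB97M-V/def2-TZVP//B3LYP-D3(BJ)/def2-SVP in the gas phase that comes to 7.0 kcal/mol. The blind forecast of 24.0 kcal/mol for the barrier in electronic energy above the separated molecules at ωB97M-V/def2-TZVP//B3LYP-D3(BJ)/def2-SVP in the gas phase was 17.0 kcal/mol too high.

The vibrations of the molecules come next. A molecule retains vibrational energy even in its lowest vibrational state, and that residue is its zero-point energy. With that term included, the saddle point stands at a barrier in electronic energy with zero-point energy above the separated molecules at ωB97M-V/def2-TZVP//B3LYP-D3(BJ)/def2-SVP in the gas phase that comes to 6.1 kcal/mol. The next kind of energy is enthalpy. Here the step has a barrier in enthalpy above the separated molecules at ωB97M-V/def2-TZVP//B3LYP-D3(BJ)/def2-SVP in the gas phase that comes to 5.1 kcal/mol.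

Free energy comes next, beginning with every vibration treated harmonically. This treatment yields a barrier in free energy (harmonic, 1 atm) above the separated molecules at ωB97M-V/def2-TZVP//B3LYP-D3(BJ)/def2-SVP in the gas phase that comes to 17.4 kcal/mol. The handling of the low modes is a further choice. With that choice made, the step shows a barrier in free energy (low modes after Grimme, 1 atm) above the separated molecules at ωB97M-V/def2-TZVP//B3LYP-D3(BJ)/def2-SVP in the gas phase that comes to 18.0 kcal/mol. The standard state is the remaining choice. For the other standard state, the calculation has a barrier in free energy (harmonic, 1 M) above the separated molecules at ωB97M-V/def2-TZVP//B3LYP-D3(BJ)/def2-SVP in the gas phase that comes to 15.5 kcal/mol and a barrier in free energy (low modes after Grimme, 1 M) above the separated molecules at ωB97M-V/def2-TZVP//B3LYP-D3(BJ)/def2-SVP in the gas phase that comes to 16.1 kcal/mol.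

Where the step leads is a separate matter. The calculation assigns it a reaction energy of -13.7 kcal/mol in electronic energy between the minima at the two ends of the path at ωB97M-V/def2-TZVP//B3LYP-D3(BJ)/def2-SVP in the gas phase. Beside this stands a reaction energy of -12.2 kcal/mol in electronic energy between the minima at the two ends of the path at B3LYP-D3(BJ)/def2-SVP in the gas phase. A further figure is a reaction energy of -21.4 kcal/mol in electronic energy between the separate, relaxed molecules of the two sides at ωB97M-V/def2-TZVP//B3LYP-D3(BJ)/def2-SVP in the gas phase. Regarding the overall balance of the step, the blind forecast of -12.0 kcal/mol for the reaction energy in electronic energy between the separate, relaxed molecules of the two sides at ωB97M-V/def2-TZVP//B3LYP-D3(BJ)/def2-SVP in the gas phase was 9.4 kcal/mol too high.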